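One bond has to break and one has to form in `N#Cc1ccc([N+:7](=[CH2:4])[CH-:8]/[CH:1]=[CH:6]\[CH3:3])cc1>>N#Cc1ccc([N:7]([CH3:4])/[CH:8]=[CH:1]\[CH:6]=[CH2:3])cc1`: H3-C3 is lost and H3-C4 is the new bond. The step drawn here, read from left to right, is a [1,6] shift of hydrogen from a methyl group, cis to the dipole on the far carbon of the vinyl group, to the methylene end of a vinyl azomethine ylide, giving an N-methyl-1-aminodiene. What else does the drawing demand? H3 sits on the methyl carbon C3, and its destination is the methylene carbon C4, which is doubly bonded to the positive nitrogen N7. Between them the chain runs C3, C6, C1, C8, N7, C4, with the negative charge drawn on C8. The nitrogen also bears an aryl ring with a cyano group opposite it. The hydrogen's move cannot stand alone, because the skeleton must be redrawn as well. C3-C6 rises to a double bond and C1-C8 rises to a double bond, while C6-C1 drops to a single bond and N7-C4 drops to a single bond.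

The drawing leaves several things open. Where is the hydrogen at the saddle point? Does one of its two bonds run ahead of the other? Does the skeleton change in a separate stage? And what does the whole passage cost?

Position needs reference points, so take the two ends of the hydrogen's journey. The optimised structures have an H3-C3 distance of 1.12 Å at the reactant end of the path and an H3-C4 distance of 1.10 Å at the product end of the path. Between these, the calculation locates lengths of 1.59 Å for H3-C4 and 1.24 Å for H3-C3 at the transition state.

Lengths of two different bonds still leave progress unsettled, and bond orders are needed to judge it. Charges are IAO charges and bond orders are Wiberg bond orders in the IAO basis, at B3LYP-D3(BJ)/def2-SVP. H3-C3 stands at 28% of its change in bond order at the transition state, and H3-C4 stands at 26% of its change in bond order. Is either one ahead? At the transition state, H3-C3 and H3-C4 are about equally far along. Where, then, does the saddle point lie between the two ends? The saddle point is early.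

Now the skeleton. The two links that end up double appear as C3-C6 with a bond order of 1.25 at the transition state and C1-C8 with a bond order of 1.40. The two that end up single appear as C6-C1 with a bond order of 1.50 and N7-C4 with a bond order of 1.23. Does the path break into separate stages? Along the path the bonds change in one stage.

Does the travelling hydrogen alter its charge on the way? The computed values are H3 with a charge of 0.13 e at the reactant end of the path and H3 with a charge of 0.14 e at the transition state.

That leaves the energy, and its terms have to be fixed. Here the level is ωB97M-V/def2-TZVP//B3LYP-D3(BJ)/def2-SVP in the gas phase, energies are told in electronic energy and a barrier is measured from the minimum at the reactant end of the path, save where something else is named. How high is the pass? The calculation gives a barrier of 4.6 kcal/mol at ωB97M-V/def2-TZVP//B3LYP-D3(BJ)/def2-SVP in the gas phase, in electronic energy, above the minimum at the reactant end of the path. And where does the step end? The computed path closes with a reaction energy of -32.6 kcal/mol at ωB97M-V/def2-TZVP//B3LYP-D3(BJ)/def2-SVP in the gas phase, in electronic energy, between the minima at the two ends of the path.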